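`C[SiH:5](C)[CH2:3]/[CH:6]=[CH:2]/c1cccc([N+](=O)[O-])c1>>C[SiH:5](C)[C@H:2](c1cccc([N+](=O)[O-])c1)[CH:6]=[CH2:3]`

`CC(C)(C)/[CH:2]=[CH:6]/[CH2:3][SiH:5](C)C>>CC(C)(C)[C@H:2]([SiH:5](C)C)[CH:6]=[CH2:3]`

Read from left to right, both reactions drawn here are of one class: each is a 1,3-silyl shift of an allylsilane.

Only one thing differs between the two structures: the group on C2, a 3-nitrophenyl ring in the 3-nitrophenyl member and a tert-butyl group in the tert-butyl member. Everything else is shared. Each reactant has a dimethylsilyl group, with silicon Si5 carrying two methyl groups and one hydrogen, joined to the methylene carbon C3. C3 is joined to C6, and C6 is double-bonded to C2. The chain reads Si5, C3, C6, C2, with the changed group on its end carbon.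

Same bonds in both members: Si5-C2 forms and Si5-C3 breaks. C3-C6 rises to a double bond, and C6-C2 drops to a single bond.

Note on position: the changed group sits directly on C2, an atom that gains a bond, the new one to silicon. In the 3-nitrophenyl member a ring carbon is attached to C2, and the nitro group stands on that ring meta to this carbon, away from the reacting atoms. In the tert-butyl member a quaternary carbon is attached to C2, with three methyl groups on it.

Products: C2 now carries a hydrogen, Si5, the changed group and a vinyl group made of C6 and C3. C2 is a stereocentre in each product, drawn as one configuration.

No structure is optimised anew in the solvent model: the geometries are the gas-phase ones; which barrier is the lower is said only for gaps over 1.0 kcal/mol; all barriers here are electronic energies from one level, B3LYP-D3(BJ)/def2-SVP; both members' barriers are counted from the reactant at its lowest located minimum.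

In the gas phase the calculation gives 46.9 kcal/mol for the 3-nitrophenyl member and 52.1 kcal/mol for the tert-butyl member; between the two lies a gap of 5.2 kcal/mol, the 3-nitrophenyl member being the lower.

For the 3-nitrophenyl member the barrier in a conductor-like polarizable continuum model of acetonitrile is 45.5 kcal/mol, for the tert-butyl member it is 51.6 kcal/mol; the gap is 6.1 kcal/mol, and the lower barrier is the 3-nitrophenyl member's.

From the gas phase to the conductor-like model of acetonitrile the 3-nitrophenyl member's barrier moves by -1.4 kcal/mol and the tert-butyl member's by -0.5 kcal/mol; the gap between the two, counted as the tert-butyl member's barrier less the 3-nitrophenyl member's, changes from +5.2 kcal/mol to +6.1 kcal/mol, by 0.9 kcal/mol.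

With 245 pairs of 186 reactions of this class counted, the same change of medium moves a barrier by 1.1 kcal/mol in the median and a pair's gap by 0.3 kcal/mol, sizes without sign; eight of ten gaps move by 0.9 kcal/mol or less; counted over the 158 pairs whose gap is called in the gas phase: the same order in the conductor-like model of acetonitrile in 152, the other order in none, too close to call in 6; this pair is one of those counted.

Turning to a further pair of the class, the gap in the conductor-like model of acetonitrile is estimated as the gap in the gas phase, plus or minus 0.9 kcal/mol in eight cases of ten; against a gap's 0.3 kcal/mol, a barrier's own median move is 1.1 kcal/mol: twice as much or more; the 0.9 kcal/mol comes from the spread of the gaps' moves and says nothing of the error of the continuum model.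

Here the gap moves by 0.9 kcal/mol, which is within the allowance of 0.9 kcal/mol; the 3-nitrophenyl member has the lower barrier in the gas phase and in the conductor-like model of acetonitrile alike: the order holds.

How often such an estimate holds was counted on some computed cases of the class; for further cases it may hold less often.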